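`O=C1CC[N+:6](=[CH2:1])[N-:3]1.CNC(=O)[CH:8]=[CH2:2]>>CNC(=O)[C@@H:8]1[N:3]2C(=O)CC[N:6]2[CH2:1][CH2:2]1`

`O=C1CC[N+:6](=[CH2:1])[N-:3]1.C[CH:8]=[CH2:2]>>C[C@@H:8]1[N:3]2C(=O)CC[N:6]2[CH2:1][CH2:2]1`

The two reactions shown share their class: either one, taken from left to right as drawn, is a 1,3-dipolar cycloaddition of an azomethine imine to an alkene.

Both reactions have the same azomethine imine on the left-hand side: a five-membered ring of N3, N6, two methylene carbons and a carbonyl carbon, with the methylene end C1 attached to N6 by a double bond. N6 carries the positive formal charge and N3 the negative one. Beside it on each left-hand side stands an alkene with a terminal carbon C2 and an inner carbon C8; the alkenes of the methylcarbamoyl member and the methyl member differ at C8 alone. Each right-hand side is one molecule, two five-membered rings fused along the N3-N6 bond, and the new ring is made up of N3, N6, C1, C2 and C8. Two bonds form, C1-C2 and N3-C8. C1-N6 drops to a single bond, C2-C8 drops to a single bond, and the formal charges on N3 and N6 are gone. The changed group stands directly on C8, an atom whose bonds change, on both sides of each reaction. In the methylcarbamoyl member, C8 is bound to a carbonyl carbon whose nitrogen carries a hydrogen and a methyl group. In the methyl member, C8 is bound to a methyl group.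

Which member has the lower, that is the more negative, reaction energy is said only for differences above 1.0 kcal/mol; the four reaction energies are computed at B3LYP-D3(BJ)/def2-SVP for the gas phase; reactants and products keep the structures optimised at B3LYP-D3(BJ)/def2-SVP, where their harmonic frequencies are computed as well; both reaction energies are defined alike: the difference between the separate, relaxed molecules of the two sides, with the left-hand side subtracted; the conditions behind a free energy are an ideal gas at 1 atm for each molecule, and 298.15 K; where two molecules become one, the free motion of two is traded for vibration in one, and the entropy so lost puts the reaction energy in free energy above the electronic one.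

For the reaction energy in electronic energy the calculation returns -48.8 kcal/mol for the methylcarbamoyl member and -44.6 kcal/mol for the methyl member, so that the methylcarbamoyl member lies 4.2 kcal/mol lower.

Taken in free energy, the reaction energy is -27.8 kcal/mol in the methylcarbamoyl member's case and -25.7 kcal/mol in the methyl member's; the methylcarbamoyl member's reaction energy is the lower of the two, by 2.1 kcal/mol.

Subtracting the methylcarbamoyl member's reaction energy from the methyl member's gives the energy of a formal exchange: the methyl member's reaction forwards, the methylcarbamoyl member's backwards.

The methylcarbamoyl member's reaction energy shifts by +21.0 kcal/mol between electronic energy and free energy; the methyl member's shifts by +18.9 kcal/mol; the difference reads +4.2 kcal/mol in electronic energy and +2.1 kcal/mol in free energy and so changes by 2.1 kcal/mol.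

For 288 counted pairs from 303 reactions of the class, one reaction energy shifts by 18.9 kcal/mol and a pair's difference by 0.5 kcal/mol (median sizes); in eight pairs out of ten the difference changes by 0.9 kcal/mol at most; of 200 pairs with a lower member in electronic energy, that member is still the lower in free energy in 175, the other one in none, and the call is too close in 25; this pair is one of the pairs counted for the class.

Given a further pair from this class, no correction is applied: the difference in electronic energy is taken over in free energy, and eight times out of ten that misses by 0.9 kcal/mol or less; the ranking is kept in 175 of 200 ranked pairs; a difference changes by 0.5 kcal/mol in the median, a reaction energy on its own shifts by 18.9 kcal/mol: at least twice as much; the accuracy of the harmonic treatment is not what these counts test.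

The rule, applied to this pair, misses by 2.1 kcal/mol, outside the 0.9 kcal/mol allowed; the methylcarbamoyl member stays the lower member, in electronic energy and in free energy.

How often such an estimate holds was counted on some computed cases of the class; for further cases it may hold less often.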